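Exam question: follow the step `O=CC[C:2](CC=O)=[O+:8][O-:7]>>O=CC[C:2]1(CC=O)[O:8][O:7]1` along its path and state which bonds change, where its transition state lies and how high its barrier is.

Answer. One bond has to be made, C2-O7, and the drawn structures mark no bond as broken. C2-O8 drops to a single bond. Read the two ends in turn. The reactant `O=CC[C:2](CC=O)=[O+:8][O-:7]` has a carbon, C2, bearing two identical arms, each a methylene group capped by an aldehyde group. C2 is double-bonded to O8, and O8 is single-bonded to O7. O8 bears a formal positive charge and O7 a formal negative charge, so the molecule is neutral overall. The product `O=CC[C:2]1(CC=O)[O:8][O:7]1` keeps both arms on C2 as drawn and keeps the link between O8 and O7. C2 now carries single bonds to O8 and to O7, and neither oxygen has a formal charge. C2 has three neighbours in the reactant and four in the product. The drawn product holds a three-membered ring of one carbon and two oxygen atoms. The atoms of the arms take no part in the bond changes as drawn: all of the change sits at C2, O8 and O7.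

As drawn, from left to right, this step is a closure of a carbonyl oxide to a dioxirane.

Throughout, energies are given in electronic energy at B3LYP-D3(BJ)/def2-SVP in the gas phase, unless something else is named, and a barrier is counted from the minimum at the reactant end of the path. For the bonds, the charges are IAO charges and the bond orders are of Wiberg's kind, in the IAO basis. Along the path the bonds change in one stage.

The atoms to follow are C2, O7 and O8. Where does the transition state lie? The transition state comes at 5% of the stretch of the path in which the bonds change. Judged by how far the bond changes have come, the transition state is early.

How high is the barrier? The calculation gives a barrier in electronic energy above the minimum at the reactant end of the path at B3LYP-D3(BJ)/def2-SVP in the gas phase that comes to 22.8 kcal/mol. Beside it stands a barrier in electronic energy above the minimum at the reactant end of the path at ωB97M-V/def2-TZVP//B3LYP-D3(BJ)/def2-SVP in the gas phase that comes to 21.6 kcal/mol.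

At what point of the path does C2-O7 pass the middle of its change? C2-O7 reaches half of its change at 38% of the stretch of the path in which the bonds change. C2-O7 is the bond to read again here: at 48% of the stretch of the path in which the bonds change the electronic energy at B3LYP-D3(BJ)/def2-SVP in the gas phase is 13.3 kcal/mol above the minimum at the reactant end of the path, with C2-O7 at 1.74 Å (bond order 0.68).

How far has C2-O7 come at the last point to look at? At 96% of that stretch the energy is -7.8 kcal/mol, with C2-O7 at 1.45 Å (bond order 0.89). At 96% of that stretch the path is not yet at its end: the energy there lies 12.0 kcal/mol above the minimum at the product end of the path. The step as a whole comes to a -19.8 kcal/mol reaction energy in electronic energy between the minima at the two ends of the path at B3LYP-D3(BJ)/def2-SVP in the gas phase.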